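For the step `C[C:4](C)=[C:5]=O.CSC=[C:2]=[O:1]>>CS/C=[C:2]1/[C:4](C)(C)[C:5](=O)[O:1]1`, how far along its path does the saddle point lie, how does that go with the reaction energy, and does this step go with its class?

Two new bonds have to be made, C4-C2 and C5-O1, while C4-C5 drops to a single bond and C2-O1 drops to a single bond. As drawn, from left to right, this step is a [2+2] cycloaddition of two ketenes to a 4-alkylidene beta-lactone (the diketene type).

Take the two molecules in turn. One ketene, `C[C:4](C)=[C:5]=O`, has C4 doubly bonded to C5, and C5 doubly bonded to an unlabelled terminal oxygen. C4 carries two methyl groups, and C5 is the central carbon of the ketene. The other ketene, `CSC=[C:2]=[O:1]`, has O1 doubly bonded to C2, and C2 doubly bonded to an unlabelled carbon. That neighbouring carbon carries one hydrogen and a methylthio group, attached through sulfur. C2 is therefore the central carbon of this ketene, and the sulfur stands on the carbon next to it.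

Each ketene gives up a different double bond. The first one named reacts through its carbon-carbon double bond, C4-C5, and the second through its carbon-oxygen double bond, C2-O1. The new bond C4-C2 joins the carbon with the two methyl groups to the central carbon of the sulfur-bearing ketene. The new bond C5-O1 joins the central carbon of the dimethyl-substituted ketene to the oxygen of the other.

The product `CS/C=C1\OC(=O)C1(C)C` contains a four-membered ring. In `CS/C=[C:2]1/[C:4](C)(C)[C:5](=O)[O:1]1`, C2 is bonded to C4 and O1, and C5 is bonded to C4 and O1. C4 now has four carbon neighbours: its two methyl groups, C2 and C5. C5 keeps its unlabelled oxygen as a carbonyl group, and O1 is the ring oxygen of the lactone. C2 keeps its double bond to the neighbouring carbon, which now stands outside the ring and still carries the hydrogen and the methylthio group.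

At the reacting atoms, then, C4 carries the two methyl groups, C5 the unlabelled oxygen, C2 the sulfur-bearing carbon, and O1 nothing beyond its bond to C2.

Energies are electronic, at B3LYP-D3(BJ)/def2-SVP in the gas phase, counted from the complex of the two partners; how far a bond has come means the share made of its change in Wiberg bond order between the path's two ends. 19.4 kcal/mol is the barrier, -25.4 kcal/mol the reaction energy. The saddle point has C4-C2 at 1.63 Å (bond order 0.75) and C5-O1 at 2.44 Å (bond order 0.13). The 251 steps of its class, computed alike, have a median of 33% for how far the two forming bonds have come at the saddle point, and eight of ten lie between 26% and 44%; here it is 45% on the mean: this step lies at the upper edge of that span, within a point of its end. Up to a reaction energy of -30.8 kcal/mol, their median, these steps make up the more downhill half, with saddle points at a median of 28%; the other half at 39%: in this class the bonds have come less far at the saddle points of the more downhill steps; this step is of the less downhill half. Beside two other classes computed alike, from the most downhill on, each with its median reaction energy and the median of how far the bonds have come at its saddle points: 65 steps of the kind a loss of carbon dioxide from a dioxazolone to an isocyanate (the Lossen type): -46.0 kcal/mol, 45%; this step's own class, 251 steps: -30.8 kcal/mol, 33%; 74 steps of the kind a loss of dinitrogen from a 2,5-disubstituted tetrazole to a nitrile imine: +20.4 kcal/mol, 68%. Over the steps of this step's class the bond in C4-C2's place is the further along at the saddle point in 97 of every 100, the one in C5-O1's place in 0; in 3 the two are level or no call can be made; in this step C4-C2 is the further along. Eight of ten or more of the steps of this step's class keep within 11 points of its median; allow for as much on a next step of the class; less far the more downhill that next step is.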